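How high is the climb that opens this four-membered ring, and where does the step end?

The step as drawn is `C[Si](C)(C)O[C:6]1=[CH:4][O:9][C:2]1(C)C>>C[Si](C)(C)O[C:6](=[C:2](C)C)[CH:4]=[O:9]`. As drawn, from left to right, this step is a four-electron ring opening of a 2H-oxete.

Start with the ring on the left. Its four atoms are C2, O9, C4 and C6, and the drawing places a double bond between C4 and C6. C2 carries two methyl groups, C4 carries one hydrogen, and C6 carries the trimethylsilyloxy group. O9 has no substituent of its own and simply links C2 to C4.

On the right the ring is gone. One bond breaks, O9-C2, and no new bond forms between atoms that were apart. In the drawing, O9-C4 rises to a double bond, C6-C2 rises to a double bond, and C4-C6 drops to a single bond. C4 becomes the carbon of an aldehyde group and keeps its hydrogen. The two methyl groups stay on C2, and the trimethylsilyloxy group stays on C6.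

How far has the breaking bond stretched at the saddle point? In the calculation the ring holds an O9-C2 distance of 1.49 Å at the reactant end of the path, and the saddle point stands at an O9-C2 distance of 2.06 Å at the transition state.

Does the break run alone, or have the neighbouring bonds shifted with it by then? The charges are IAO charges and the bond orders are of Wiberg's kind, in the IAO basis, at B3LYP-D3(BJ)/def2-SVP. The saddle point shows an O9-C2 bond order of 0.46 at the transition state, next to an O9-C4 bond order of 1.33 and a C6-C2 bond order of 1.14. Beside them stands a C4-C6 bond order of 1.50. O9-C2 stands at 52% of its change in bond order.

Where on the path does this structure lie? The saddle point is central, and along the path the bonds change in one stage.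

Does charge gather on the two atoms that are parting? O9 carries a charge of -0.40 e on O9 at the reactant end of the path and a charge of -0.47 e on O9 at the transition state. C2 carries a charge of 0.24 e on C2 at the reactant end of the path and a charge of 0.23 e on C2 at the transition state.

What does reaching this point cost? Energies are given in electronic energy at ωB97M-V/def2-TZVP//B3LYP-D3(BJ)/def2-SVP in the gas phase, unless something else is named, and a barrier is counted from the reactant at its lowest located minimum. For this step the calculation gives a barrier above the reactant at its lowest located minimum, in electronic energy at ωB97M-V/def2-TZVP//B3LYP-D3(BJ)/def2-SVP in the gas phase that comes to 30.8 kcal/mol.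

Does a continuum around the molecule change that climb? The barrier, counted from the reactant at its lowest located minimum, falls by 1.6 kcal/mol on the way from the gas phase into a conductor-like polarizable continuum model of acetonitrile, at B3LYP-D3(BJ)/def2-SVP, in electronic energy. The barrier, counted from the reactant at its lowest located minimum, moves by 0.9 kcal/mol, which counts as about the same, on the way from the gas phase into a conductor-like polarizable continuum model of toluene, at B3LYP-D3(BJ)/def2-SVP, in electronic energy.

Where does the step end? The path closes at the product `CC(C)=C(C=O)O[Si](C)(C)C`, with a -25.3 kcal/mol reaction energy between the reactant and the product, each at its lowest located minimum, in electronic energy at ωB97M-V/def2-TZVP//B3LYP-D3(BJ)/def2-SVP in the gas phase.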